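Take the reactant end of the path, and take nothing on trust: `C[N+](C)([O-])CCCC#N`, with labels `C[N+:6](C)([O-:1])[CH2:4][CH2:8]CC#N`. What can be read from the drawing alone? N6 carries a formal positive charge and O1 a formal negative one. Besides O1, the nitrogen N6 holds two methyl groups and the methylene carbon C4. Next to C4 stands C8, which bears H8 and is linked through one further methylene to the cyano group.

What has to happen to reach the products, `C[N:6](C)[OH:1]` and `[CH2:4]=[CH:8]CC#N`? The labels answer that much. H8 leaves C8 and lands on O1: H8-C8 breaks and H8-O1 forms. C4 parts from N6: C4-N6 breaks. C8-C4 rises to a double bond. The two methyl groups stay on the nitrogen, the nitrogen-oxygen link stays in place, and the cyano group appears unchanged on both sides. The formal charges are gone from the products.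

That is a list of changes, and a list has no heights and no timing. How high is the barrier between the two ends? Where along the path does the transition state lie? And do H8-C8 and H8-O1 change together or one after the other? Here the drawing ends and the calculation takes over.

What do its figures count, and from where? The level is B3LYP-D3(BJ)/def2-SVP in the gas phase and the energies are given in electronic energy, unless something else is named; a barrier is counted from the minimum at the reactant end of the path. And what is meant by the order of a bond? The bond orders are of Wiberg's kind, in the IAO basis.

Now the molecule on the path. Three distances deserve watching. Where does H8 stand between C8 and O1, and how firmly is N6 bound to C4? At 26% of the stretch of the path in which the bonds change the electronic energy at B3LYP-D3(BJ)/def2-SVP in the gas phase is 8.5 kcal/mol above the minimum at the reactant end of the path, with H8-O1 at 1.56 Å (bond order 0.18), H8-C8 at 1.15 Å (0.74), C4-N6 at 1.92 Å (0.61).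

How high is the top of this path? The calculation finds a barrier in electronic energy above the minimum at the reactant end of the path at B3LYP-D3(BJ)/def2-SVP in the gas phase that comes to 12.9 kcal/mol. One method alone invites a second opinion, and beside it stands a barrier in electronic energy above the minimum at the reactant end of the path at ωB97M-V/def2-TZVP//B3LYP-D3(BJ)/def2-SVP in the gas phase that comes to 20.0 kcal/mol.

Where on the path does that top lie? The transition state comes at 38% of the stretch of the path in which the bonds change, and judged by how far the bond changes have come, the transition state is central. At the top itself, how do the two bonds of H8 compare? H8-C8 and H8-O1 are about equally far along at the transition state.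

One look at the top is no account of the descent, and the same three bonds deserve a second inspection on the product side. At 49% of the stretch of the path in which the bonds change the electronic energy at B3LYP-D3(BJ)/def2-SVP in the gas phase is 9.7 kcal/mol above the minimum at the reactant end of the path, with H8-O1 at 1.04 Å (bond order 0.67), H8-C8 at 1.65 Å (0.19), C4-N6 at 2.07 Å (0.31).

One question remains open. Does the hydrogen make its move in separate events, H8-C8 at one time and H8-O1 at another? The path runs in one stage, and along the path H8-C8 and H8-O1 change together.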